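The question is which bonds change in `COC(=O)[C:9]1=[C:7](c2ccccc2Cl)[C@@H:1]2O[C@H:6]1[CH:2]=[CH:8]2>>COC(=O)[C:9]#[C:7]c1ccccc1Cl.o1[cH:1][cH:8][cH:2][cH:6]1` and what barrier the step has. As drawn, from left to right, this step is a retro-Diels-Alder loss of an alkyne from a 7-oxanorbornadiene to a furan. Two bonds have to break: C1-C7 breaks and C6-C9 breaks. None has to be made between atoms that start apart, and the other changes are changes of order among atoms already joined. C1-C8 rises to a double bond, C2-C6 rises to a double bond, C8-C2 drops to a single bond, and C9-C7 rises to a triple bond. The reactant is a bicycle: a six-membered carbon ring spanned by a single oxygen bridge. In the labelled drawing the carbon ring runs C1, C7, C9, C6, C2, C8, and the oxygen atom joins C1 to C6. C1 and C6 are the bridgeheads, each bearing one hydrogen atom and the bridging oxygen. C7 and C9 are the carbons of one ring double bond: C7 bears a phenyl ring with a chlorine atom on the carbon next to the point of attachment, and C9 bears the methyl ester group. C2 and C8 are the carbons of the other ring double bond, and each bears one hydrogen atom. One product is the furan, a five-membered ring of one oxygen and four carbons. In it the oxygen atom links C1 and C6, and each of the carbons C1, C8, C2 and C6 bears one hydrogen atom. The other product is the alkyne, with the ester group on C9 and the chlorinated phenyl ring on C7. Electronic energies in the gas phase, barriers from the reactant at its lowest located minimum; both levels on geometries from B3LYP-D3(BJ)/def2-SVP. This step's barrier reads 32.9 kcal/mol at B3LYP-D3(BJ)/def2-SVP and 30.6 kcal/mol at B3LYP-D3(BJ)/def2-TZVP, a move by -2.3 kcal/mol. Over 153 steps of the class, computed alike, that change has a median of -1.6 kcal/mol; its middle eight tenths run from -2.4 kcal/mol to -1.2 kcal/mol: this step lies inside that span. The barrier at B3LYP-D3(BJ)/def2-SVP with the class's median added came within 0.8 kcal/mol of the barrier at B3LYP-D3(BJ)/def2-TZVP in eight of ten or more of these steps: allow for as much on a next step of the class. Tried on this step: 31.3 kcal/mol expected, 30.6 kcal/mol found at B3LYP-D3(BJ)/def2-TZVP: off by 0.7 kcal/mol, inside the allowance. On the same geometries the more reliable ωB97M-V/def2-TZVP gives this step a barrier of 40.2 kcal/mol.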